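For `CCC[c:8]1[n:2][s:7][c:9](=O)[o:1]1>>CCC[C:8]#[N+:2][S-:7].O=[C:9]=[O:1]`, how far along its path does the saddle point lie, and does this step stand with others of its kind?

Start with the bonds that have to change. Two ring bonds have to break: C8-O1 and S7-C9. Two further bonds stay in place and end up with a new drawn order: C8-N2 and C9-O1. Now look at the molecules that carry them. The reactant is a single molecule, `CCC[c:8]1[n:2][s:7][c:9](=O)[o:1]1`, and it is a five-membered ring. Going round it, C8 is joined to N2, N2 to S7, S7 to C9, C9 to O1, and O1 back to C8. The products are two molecules, `CCC[C:8]#[N+:2][S-:7]` and `O=[C:9]=[O:1]`.

As drawn, from left to right, this step is a loss of carbon dioxide from a 1,3,4-oxathiazol-2-one to a nitrile sulfide.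

Let us go through the step atom by atom. C8 carries a propyl chain, three carbons long, and it keeps that chain from one end of the step to the other. The chain joins C8 through a methylene group, and C8 itself bears no hydrogen. C9 stands between S7 and O1 and carries a carbonyl oxygen outside the ring. N2 and S7 bear no group of their own; their only neighbours are ring atoms.

Now take the ring apart. With C8-O1 broken, O1 remains on C9, and C9-O1 rises to a double bond. With S7-C9 broken as well, C9 has parted from the sulfur and leaves as the centre of carbon dioxide, with O1 on one side and the former carbonyl oxygen on the other. The remaining ring atoms form an open chain: the propyl group, then C8, N2 and S7. In that chain C8-N2 is drawn as a triple bond. The nitrogen-sulfur bond is present on both sides of the drawing, first inside the ring and then in the open chain, and it is absent from the bonds that change. Every pair of atoms bonded in the products was already bonded in the reactant, so the drawing shows no bond between atoms that were apart. The reactant carries no formal charges. In the chain product N2 has a formal positive charge and S7, now bonded to one atom, a formal negative charge, so that molecule is neutral overall, as is carbon dioxide.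

At B3LYP-D3(BJ)/def2-SVP in the gas phase: electronic energies, counted from the minimum at the reactant end of the path; a bond's progress is the share made of its change in Wiberg bond order between the path's two ends. 32.3 kcal/mol up to the saddle point, +8.9 kcal/mol from end to end of the path. The saddle point in numbers: C8-O1 2.05 Å (bond order 0.26) and S7-C9 2.20 Å (bond order 0.53). The 201 steps of its class, computed alike, have a median of 62% for how far the two breaking bonds have come at the saddle point, and eight of ten lie between 61% and 63%; here it is 63% on the mean: this step lies at the upper edge of that span, within a point of its end. Cut in two at their median reaction energy, +8.4 kcal/mol, these steps stand so: the less uphill half has its saddle points at a median of 62%, the other half at 62%: within a point of each other: in this class the two halves do not part; this step is of the more uphill half. Its class beside two others computed alike, in the order of their median reaction energies; each gives that median and the median of how far the bonds have come at the saddle points: a retro-Diels-Alder loss of dinitrogen from the bicyclic adduct of an azine and an alkene, 214 steps: -35.3 kcal/mol, 39%; a 1,3-dipolar cycloaddition of an azide to an alkene, 470 steps: -20.4 kcal/mol, 35%; this step's class, 201 steps: +8.4 kcal/mol, 62%. Over the steps of this step's class the bond in C8-O1's place is the further along at the saddle point in 100 of every 100, the one in S7-C9's place in 0; in 0 the two are level or no call can be made; in this step C8-O1 is the further along. On a next step of this step's class allow for one point to either side of the class's median: eight of ten or more of its steps lie within that.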